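Reading the drawing, reactants on the left, products on the right: `CC(C)c1cc[n:3]cc1.C[C:8](=[O:7])[O:5][OH:6]>>CC(C)c1cc[n+:3]([O-:6])cc1.C[C:8]([OH:7])=[O:5]`. In the pyridine, N3 carries nothing beyond its two ring carbons: it bears neither a hydrogen nor a substituent. Both carbons flanking N3 carry hydrogen alone, and the isopropyl group stands on the ring carbon para to N3. In the peracid, O6 is the terminal oxygen: it bears H6 and is bonded to O5. O5 links O6 to the carbonyl carbon C8, and C8 carries O7 as its double-bonded oxygen plus a methyl group. H6 is the one hydrogen on oxygen in either reactant.

As drawn, from left to right, this step is an oxidation of a pyridine at nitrogen to its N-oxide by a peracid.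

Two bonds break, both at O6: O6-O5 and O6-H6. Two bonds form: N3-O6 gives the nitrogen its new oxygen, and H6-O7 places the hydrogen on the former carbonyl oxygen. At the carbon end, C8-O7 drops to a single bond and O5-C8 rises to a double bond. On the ring side, N3 now carries a formal plus charge and O6, bonded to N3 alone, a formal minus charge. The other product is acetic acid, with O5 as its carbonyl oxygen.

B3LYP-D3(BJ)/def2-SVP for energies, geometries and harmonic frequencies alike, ideal gases at 298.15 K and 1 atm each; in this class two molecules meet at the saddle point, and barriers count from the separated molecules. Three terms lead from the electronic barrier to the free energy of activation: zero-point energy, thermal enthalpy, and minus the temperature times the entropy, each as a change. A correction of +9.4 kcal/mol leads from this step's barrier of 11.6 kcal/mol in electronic energy to 21.0 kcal/mol in free energy. At the saddle point the two partners travel and tumble as one body; the free motion that is lost shows in the entropy term, +9.5 kcal/mol by itself. In the 58 steps counted for this class the median correction is +10.2 kcal/mol, four in five from +9.7 kcal/mol to +12.4 kcal/mol; this step's correction lies under that range. For a further step of the class: its electronic barrier plus 10.2 kcal/mol, margin 2.2 kcal/mol: enough in at least four of five counted steps. Checked on this step itself: 21.8 kcal/mol from the rule, 21.0 kcal/mol from the calculation, a distance of 0.8 kcal/mol, inside the margin; the margin is the greater distance from the median to an end of the range, so a step past the end nearer the median may still fall inside it.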